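Exam question: for the step `C=C[C:6]#[N+:3][O-:9].FC(F)(F)Oc1ccc([C:5]#[N:8])cc1>>C=C[c:6]1[n:3][o:9][c:5](-c2ccc(OC(F)(F)F)cc2)[n:8]1`, which bonds change, and what is its reaction energy?

A vinyl group sits on C6, the carbon end of the nitrile oxide `C=CC#[N+][O-]`, and a benzene ring sits on C5, the carbon of the cyano group in `[N:8]#[C:5]c1ccc(OC(F)(F)F)cc1`. That ring carries a trifluoromethoxy group at the position para to C5. As drawn, from left to right, this step is a 1,3-dipolar cycloaddition of a nitrile oxide to a cyano group.

The nitrile oxide has the chain C6, N3, O9: C6-N3 is drawn as a triple bond, N3 carries a positive formal charge and O9 a negative one. In the nitrile, N8-C5 is drawn as a triple bond, and N8 is the terminal atom, bearing no substituent. The product `C=C[c:6]1[n:3][o:9][c:5](-c2ccc(OC(F)(F)F)cc2)[n:8]1` is one molecule with a ring of five atoms, in the sequence C6, N3, O9, C5, N8. Two bonds form: C6-N8 joins the carbon end of the nitrile oxide to the nitrogen of the cyano group, and O9-C5 joins the oxygen end to the carbon of the cyano group. The nitrile oxide puts three atoms into the ring and the cyano group two. On the product side C6-N3 and N8-C5 are each drawn as a double bond. The formal charges on N3 and O9 are absent from the product side. No atom leaves: the product holds every atom of both reactants.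

Both reaction energies are taken between the separate, relaxed molecules of the two sides, the reactant side's energy being taken off the product side's; everything here is at B3LYP-D3(BJ)/def2-SVP in the gas phase, the geometries and harmonic frequencies too; throughout this class two molecules become one; 298.15 K, every species an ideal gas at 1 atm. For this step the calculation gives a reaction energy of -58.0 kcal/mol in electronic energy and of -40.1 kcal/mol in free energy: its correction is +17.9 kcal/mol. The entropy term alone comes to +14.9 kcal/mol: the product is one molecule where two moved and turned freely, and that motion is now vibration; beside the entropy term stands +3.0 kcal/mol of zero-point energy and thermal enthalpy. Taking every class together, over 22,021 computed steps in which two molecules become one, none larger than 28 non-hydrogen atoms, around a median of +18.1 kcal/mol, four in five of the corrections lie from +16.1 kcal/mol to +19.7 kcal/mol; where no class is known, add 18.1 kcal/mol to the electronic reaction energy and keep a margin of 2.0 kcal/mol. That margin comes from the classes counted, most of them cycloadditions, and does not hold for every class: many steps that join two molecules add only about 15 kcal/mol. For the 66 steps counted in this class alone the correction has a median of +17.4 kcal/mol and spans +16.2 kcal/mol to +18.4 kcal/mol in four cases of five; the step told here stands inside that range. With the class known, add 17.4 kcal/mol to a further step's electronic reaction energy to get the one in free energy, with a margin of 1.2 kcal/mol, that range's farthest reach from its median; it is the correction's spread that the margin measures: how accurate the reaction energy is at this level is another matter. This step by the coarser rule: -39.9 kcal/mol, against -40.1 kcal/mol from the calculation, a gap of 0.2 kcal/mol, inside that rule's margin of 2.0 kcal/mol. With the class's median instead, -58.0 kcal/mol plus 17.4 kcal/mol makes -40.6 kcal/mol, 0.5 kcal/mol away from the computed -40.1 kcal/mol, inside the class's margin of 1.2 kcal/mol; on this step the rule by the count of molecules is the closer of the two.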